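`C1CC1[C:1]([CH:5]=[CH2:7])=[CH2:4].O=C[CH:2]=[CH2:8]`

One group changes between these two reactions: the cyclopropyl group on C1 of the diene `C=CC(=C)C1CC1` becomes a methylsulfonyl group in `C=CC(=C)S(C)(=O)=O`. Everything else stays as drawn, and the partner in both is `C=CC=O`. The cyclopropyl reaction is written `C1CC1[C:1]([CH:5]=[CH2:7])=[CH2:4].O=C[CH:2]=[CH2:8]>>O=C[C@H:2]1[CH2:4][C:1](C2CC2)=[CH:5][CH2:7][CH2:8]1`.

Before any numbers, I look at where the group sits. C1 is an inner carbon of the diene and forms no new bond of its own, but its bonds do change: C1-C4 drops to a single bond and C1-C5 rises to a double bond. Its neighbour C4 is an end of the diene, and C4-C2 forms there. At the other end of the diene, C7-C8 forms. C5-C7 and C2-C8 each drop to a single bond. The drawn product has a ring of six carbons, with the varied group on C1 and the aldehyde group on C2.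

That leaves three plain questions. What does the swap do to the barrier? How far has each new bond come at the transition state? What charge does C4, right beside the group, carry?

Starting with the energies, energies are given in electronic energy at ωB97M-V/def2-TZVP//B3LYP-D3(BJ)/def2-SVP in the gas phase, unless something else is named, and a barrier is counted from the separated molecules. From the methylsulfonyl member to the cyclopropyl member the barrier in electronic energy above the separated molecules at ωB97M-V/def2-TZVP//B3LYP-D3(BJ)/def2-SVP in the gas phase goes up by 2.2 kcal/mol, from 13.8 kcal/mol to 16.0 kcal/mol.

Now the transition states. Charges are IAO charges and bond orders are Wiberg bond orders in the IAO basis, at B3LYP-D3(BJ)/def2-SVP. C4 stands next to the changed group. The bond to ask about next is C4-C2, with C7-C8 as its partner at the other end of the diene. Which of the two has come further in each member? C7-C8 is further along than C4-C2 at the transition state of the cyclopropyl member. Turning to the methylsulfonyl group, at the transition state of the methylsulfonyl member, C4-C2 is less advanced than C7-C8.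

C4 itself is the next place to look, as the atom beside the group that takes on a new bond. The charge on C4 at the transition state of the cyclopropyl member, -0.27 e, is more negative than that at the transition state of the methylsulfonyl member, -0.24 e. For the rest of the reacting atoms, the two members are about the same in the mean share of their change in bond order that the two forming bonds have made, the charge on C7, the charge on C8, the charge on C2 and the synchronicity, all at the transition state. As for the position along the path, the transition state is early in both members.

Where does the step end? Both products hold their double bond between C1 and C5, in the new ring. The reaction energy in electronic energy between the separate, relaxed molecules of the two sides at ωB97M-V/def2-TZVP//B3LYP-D3(BJ)/def2-SVP in the gas phase for the methylsulfonyl member, -50.5 kcal/mol, is lower than that for the cyclopropyl member, -45.9 kcal/mol.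

Back to the barrier once more. Read from the geometry calculation, the barrier in electronic energy above the separated molecules at B3LYP-D3(BJ)/def2-SVP in the gas phase for the cyclopropyl member, 8.0 kcal/mol, is higher than that for the methylsulfonyl member, 6.3 kcal/mol.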